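In `OC[c:7]1nc[cH:4][n:8][n:9]1.CC(C)(OC(F)(F)F)[C:2]#[CH:1]>>CC(C)(OC(F)(F)F)[c:2]1[c:7](CO)nc[cH:4][cH:1]1.[N:8]#[N:9]`, C7 of the six-membered ring carries a hydroxymethyl group and stands next to N9, and C4 carries a hydrogen and stands next to N8. In the alkyne, C2 bears a tertiary carbon with two methyl groups and a trifluoromethoxy group, and C1 bears a hydrogen. The drawing shows two bonds forming, C7-C2 and C4-C1, and two breaking, C7-N9 and N8-C4. N8 and N9 leave the ring as dinitrogen, and the new six-membered ring holds one nitrogen atom, with the substituted carbons C2 and C7 as neighbours.

How high is the barrier of this step, and which of its several numbers does that phrase mean? How far does the number move from one kind of energy to the next? Where does the step end?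

The step drawn here, read from left to right, is a Diels-Alder reaction of a triazine or pyridazine with an alkyne in which dinitrogen leaves in the same kinetic step. From the saddle point the path followed at this level leads down to the aromatic ring and dinitrogen and passes the bicyclic adduct's geometry without stopping at a minimum.

Unless something else is named, an energy here is an electronic energy at ωB97M-V/def2-TZVP on geometries from B3LYP-D3(BJ)/def2-SVP in the gas phase, and a barrier is counted from the separated molecules. The bare electronic energy is the starting point, and for it the calculation finds a 24.7 kcal/mol barrier at ωB97M-V/def2-TZVP//B3LYP-D3(BJ)/def2-SVP in the gas phase, in electronic energy, above the separated molecules. The zero-point energy is the next term to include. The step then has a 26.1 kcal/mol barrier at ωB97M-V/def2-TZVP//B3LYP-D3(BJ)/def2-SVP in the gas phase, in electronic energy with zero-point energy, above the separated molecules.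

The enthalpy of activation is the enthalpy of the saddle point minus the enthalpy of the starting molecules. For this step the computed value is a 25.3 kcal/mol barrier at ωB97M-V/def2-TZVP//B3LYP-D3(BJ)/def2-SVP in the gas phase, in enthalpy, above the separated molecules. Beside it stands a second comparison: the barrier, counted from the separated molecules, moves by 0.6 kcal/mol, which counts as about the same, when enthalpy takes the place of electronic energy at B3LYP-D3(BJ)/def2-SVP in the gas phase.

What does free energy do to the climb? The harmonic treatment gives a 40.7 kcal/mol barrier at ωB97M-V/def2-TZVP//B3LYP-D3(BJ)/def2-SVP in the gas phase, in free energy (harmonic, 1 atm), above the separated molecules. In the same comparison, the barrier, counted from the separated molecules, rises by 16.0 kcal/mol when free energy (harmonic, 1 atm) takes the place of electronic energy at B3LYP-D3(BJ)/def2-SVP in the gas phase. The low modes are the next choice, and the treatment after Grimme gives a 41.1 kcal/mol barrier at ωB97M-V/def2-TZVP//B3LYP-D3(BJ)/def2-SVP in the gas phase, in free energy (low modes after Grimme, 1 atm), above the separated molecules.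

The standard state is the last choice. The harmonic treatment now gives a 38.8 kcal/mol barrier at ωB97M-V/def2-TZVP//B3LYP-D3(BJ)/def2-SVP in the gas phase, in free energy (harmonic, 1 M), above the separated molecules. The treatment after Grimme gives a 39.2 kcal/mol barrier at ωB97M-V/def2-TZVP//B3LYP-D3(BJ)/def2-SVP in the gas phase, in free energy (low modes after Grimme, 1 M), above the separated molecules.

Where does the step lead? The path has a reaction energy of -97.1 kcal/mol at ωB97M-V/def2-TZVP//B3LYP-D3(BJ)/def2-SVP in the gas phase, in electronic energy, between the minima at the two ends of the path. It also has a reaction energy of -93.2 kcal/mol at B3LYP-D3(BJ)/def2-SVP in the gas phase, in electronic energy, between the minima at the two ends of the path.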